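Bonds to make and break in `COC[S@:9](C)=O.C[C:5](=[O:6])[O:2][OH:1]>>COC[S@:9](C)(=O)=[O:1].C[C:5]([OH:6])=[O:2]`: S9-O1 and H1-O6 form, O1-H1 and O1-O2 break. As drawn, from left to right, this step is an oxidation of a sulfoxide to a sulfone by a peracid.

Reading the left side, `COC[S@:9](C)=O` has sulfur S9 carrying a methyl group, a methoxymethyl group and one oxygen. In `C[C:5](=[O:6])[O:2][OH:1]`, C5 carries a methyl group, the doubly bonded O6 and the singly bonded O2; O2 is joined to O1, and O1 holds H1. On the right, `COC[S:9](C)(=O)=[O:1]` has S9 with two oxygens, one of them O1, and the methyl and methoxymethyl groups are still in place. In `C[C:5](=[O:2])[OH:6]`, C5 still carries its methyl group, and the former H1 now sits on O6. The drawing of the acid part changes as well: C5-O6 drops to a single bond and O2-C5 rises to a double bond. These notes are about one saddle point for this step.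

The saddle point and the minima on both sides were optimised at B3LYP-D3(BJ)/def2-SVP, and the frequencies belong to that level too. Every other level here is a single point on those structures.

Convention for these notes: the level is B3LYP-D3(BJ)/def2-SVP in the gas phase and the energies are given in electronic energy, unless something else is named; a barrier is counted from the separated molecules.

Open questions for later me. How high is this saddle point at the level of its own geometry? What happens to the barrier when only the basis set changes, at B3LYP-D3(BJ)/def2-TZVP? What happens when only the functional changes, at ωB97X-D/def2-SVP? And with both changes made, at ωB97X-D/def2-TZVP? What do the same levels do to the reaction energy of the whole step?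

Start with the basis set alone: going from B3LYP-D3(BJ)/def2-SVP to B3LYP-D3(BJ)/def2-TZVP//B3LYP-D3(BJ)/def2-SVP, in electronic energy in the gas phase, raises the barrier, counted from the separated molecules, by 1.9 kcal/mol. Next, with the basis set kept and the functional swapped, going from B3LYP-D3(BJ)/def2-SVP to ωB97X-D/def2-SVP//B3LYP-D3(BJ)/def2-SVP, in electronic energy in the gas phase, raises the barrier, counted from the separated molecules, by 10.6 kcal/mol. Last, with both changes made, going from B3LYP-D3(BJ)/def2-SVP to ωB97X-D/def2-TZVP//B3LYP-D3(BJ)/def2-SVP, in electronic energy in the gas phase, raises the barrier, counted from the separated molecules, by 12.4 kcal/mol.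

Those are differences. Now the barriers themselves, in the same order of levels. Keeping the structures of the saddle point and of the minima on both sides as B3LYP-D3(BJ)/def2-SVP gave them, the barrier in electronic energy above the separated molecules in the gas phase is 4.7 kcal/mol at B3LYP-D3(BJ)/def2-SVP, 6.6 kcal/mol at B3LYP-D3(BJ)/def2-TZVP, 15.3 kcal/mol at ωB97X-D/def2-SVP and 17.1 kcal/mol at ωB97X-D/def2-TZVP.

For the step as a whole, the starting point is a reaction energy in electronic energy between the separate, relaxed molecules of the two sides at B3LYP-D3(BJ)/def2-SVP in the gas phase that comes to -54.7 kcal/mol. Swapping the basis set gives a reaction energy in electronic energy between the separate, relaxed molecules of the two sides at B3LYP-D3(BJ)/def2-TZVP//B3LYP-D3(BJ)/def2-SVP in the gas phase that comes to -69.7 kcal/mol. Swapping the functional instead gives a reaction energy in electronic energy between the separate, relaxed molecules of the two sides at ωB97X-D/def2-SVP//B3LYP-D3(BJ)/def2-SVP in the gas phase that comes to -58.6 kcal/mol. Both swaps give a reaction energy in electronic energy between the separate, relaxed molecules of the two sides at ωB97X-D/def2-TZVP//B3LYP-D3(BJ)/def2-SVP in the gas phase that comes to -72.9 kcal/mol.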